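Which bonds change in this step, and what does the calculation give for it? In `N#C[C@H:4]1[C:7](=O)[CH:6]=[C:3]1Oc1ccccc1>>N#C/[CH:4]=[C:3](\Oc1ccccc1)[CH:6]=[C:7]=O`, a cyano group sits on C4 and a phenoxy group, bound through its oxygen, sits on C3.

As drawn, from left to right, this step is an electrocyclic ring opening of a cyclobutenone to a vinylketene.

The reactant is a four-membered carbon ring with a ketone carbonyl and one ring double bond. Within that ring, C4 also bears one hydrogen and is a stereocentre as drawn; it is joined to the carbonyl carbon C7 and to C3. C3 is doubly bonded to C6, which bears one hydrogen. The product is an open chain with its carbons in the sequence C4, C3, C6, C7, and the oxygen stands at the end on C7. C7-C4 breaks, and the ring opens at that bond. No pair of atoms that is unbonded in the reactant is bonded in the product. C3-C4 rises to a double bond, drawn with the cyano group and the phenoxy group on the same side, and the stereocentre at C4 is gone. C6-C3 drops to a single bond. C7-C6 rises to a double bond, and C7 now carries two double bonds, one to C6 and one to oxygen.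

The comparison is of electronic energies in the gas phase; one set of geometries, optimised at B3LYP-D3(BJ)/def2-SVP, serves both levels; reaction energies are differences between the minima at the two ends of the path. The reaction energy of this step is -3.8 kcal/mol at M06-2X/def2-TZVP, -1.4 kcal/mol at ωB97M-V/def2-TZVP; that is a shift of +2.4 kcal/mol. Over 127 counted steps of this class, the shift has a median of +2.6 kcal/mol, eight of ten from +2.1 kcal/mol to +3.4 kcal/mol; this step is among those counted and lies inside that span. For a further step in this class, the estimate of the reaction energy at ωB97M-V/def2-TZVP is the value at M06-2X/def2-TZVP plus 2.6 kcal/mol, usually to within 0.8 kcal/mol (how far that span reaches from its median); it is the shift's spread that the margin measures: how near either level comes to the true value is another matter. This step by the rule: -3.8 kcal/mol plus 2.6 kcal/mol comes to -1.2 kcal/mol; the calculation at ωB97M-V/def2-TZVP has -1.4 kcal/mol; the difference, 0.2 kcal/mol, is inside the margin.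

How often such an estimate holds was counted on some computed cases of the class; for further cases it may hold less often.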